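`C[C@@:2]1(c2cccc([N+](=O)[O-])c2)[CH:3]=[CH:6][CH2:1]1`

C2 carries a methyl group and a phenyl ring with a nitro group meta to the point of attachment. Its other two neighbours are the ring carbons C1 and C3, and C2 is therefore a quaternary carbon and a stereocentre as drawn. On one side of it stands C1, a methylene carbon with two hydrogens; on the other stands C3, with one hydrogen. C6 also bears one hydrogen, is joined to C3 by the double bond of the ring, and is joined to C1 by a single bond. The four carbons C1, C2, C3 and C6 form a four-membered ring, and the reaction as drawn is `C[C@@:2]1(c2cccc([N+](=O)[O-])c2)[CH:3]=[CH:6][CH2:1]1>>C/[C:2](c1cccc([N+](=O)[O-])c1)=[CH:3]/[CH:6]=[CH2:1]`. As drawn, from left to right, this step is an electrocyclic ring opening of a cyclobutene.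

No atom enters or leaves: reactant and product are isomers. One bond breaks, C2-C1, the ring bond between the quaternary carbon and the methylene carbon. C2-C3 rises to a double bond, C6-C1 rises to a double bond, and C3-C6 drops to a single bond. The product is an open-chain conjugated diene with a terminal methylene group at C1. Its C2 bears the methyl group and the nitrophenyl ring on a double-bond carbon and is no longer a stereocentre. The product as drawn has the nitrophenyl ring and C6 on the same side of C2-C3, with the methyl group on the opposite side. The nitro group, the phenyl ring and the methyl group have no bond among those that change.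

Counted from the reactant at its lowest located minimum: electronic energies, gas phase, geometries from B3LYP-D3(BJ)/def2-SVP throughout. The barrier of this step: 32.7 kcal/mol at B3LYP-D3(BJ)/def2-SVP; 37.2 kcal/mol at ωB97M-V/def2-TZVP; the move, +4.5 kcal/mol. The class's own record, 208 steps computed alike: a median move of +3.4 kcal/mol, eight of ten from +1.7 kcal/mol to +4.7 kcal/mol: this step lies inside that span. Add the class's median to a barrier at B3LYP-D3(BJ)/def2-SVP: in eight of ten or more of these steps the sum lay within 1.7 kcal/mol of the barrier at ωB97M-V/def2-TZVP; on a next step of the class allow for as much. Held against this step: the sum, 36.1 kcal/mol, lies 1.1 kcal/mol from the barrier at ωB97M-V/def2-TZVP, 37.2 kcal/mol: inside the allowance.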